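Start with what both reactions share. The diazo compound is `CCC(C)=[N+]=[N-]` each time, and each time its partner is a terminal alkyne. I write out the fluoro member: `CC[C:5](C)=[N+:2]=[N-:6].FC[C:1]#[CH:9]>>CC[C@:5]1(C)[N:2]=[N:6][C:1](CF)=[CH:9]1`. I read the atoms off that drawing. C5 is the diazo carbon and carries a methyl and an ethyl group. N2 is the inner nitrogen, N6 the terminal one. C9 is the alkyne carbon with the hydrogen, C1 the alkyne carbon with the substituent. Two bonds form, C5-C9 and N6-C1. The product ring has five atoms: C5, N2, N6, C1 and C9. C5-N2 drops to a single bond. The triple bond C9-C1 ends up double.

Now the one change. The fluoro member's alkyne is `[CH:9]#[C:1]CF`. The acetoxymethyl member's alkyne is `[CH:9]#[C:1]CCOC(C)=O`. In the first, C1 carries a methylene with fluorine on it. In the second, C1 carries a two-carbon chain that ends in the ester group. C1 is an atom that gains a bond, so the change sits right on a reacting atom. C9 is one atom along.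

I have three questions. What happens to the barrier? What happens at N6-C1, the new bond on the changed carbon? And what happens at C5-C9, the new bond on the other alkyne carbon?

The barrier comes first, and I fix my ground for it: unless something else is named, an energy here is an electronic energy at ωB97M-V/def2-TZVP on geometries from B3LYP-D3(BJ)/def2-SVP in the gas phase and a barrier is counted from the separated molecules. On that ground, going from the fluoro member to the acetoxymethyl member raises the barrier in electronic energy above the separated molecules at ωB97M-V/def2-TZVP//B3LYP-D3(BJ)/def2-SVP in the gas phase by 2.0 kcal/mol, from 7.7 kcal/mol to 9.7 kcal/mol.

Now I look at each transition state, starting on the changed carbon with N6-C1. N6-C1 at the transition state of the acetoxymethyl member, 2.38 Å, is shorter than that bond at the transition state of the fluoro member, 2.43 Å.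

I commit to that and turn to C5-C9. The fluoro member has C5-C9 at 2.22 Å and N6-C1 at 2.43 Å at the transition state of the fluoro member. The acetoxymethyl member has C5-C9 at 2.23 Å and N6-C1 at 2.38 Å at the transition state of the acetoxymethyl member.

Charges are next, and I define them: the charges are IAO charges and the bond orders are of Wiberg's kind, in the IAO basis, at B3LYP-D3(BJ)/def2-SVP. I set the two members side by side: the two members are about the same in the C5-C9 distance, the charge on C5, the charge on N6, the charge on C9 and the charge on C1, all at the transition state.

How far along the path does each transition state stand? The transition state is early in both members.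

Where does the step end? The ring is closed in both products. The reaction energy in electronic energy between the separate, relaxed molecules of the two sides at ωB97M-V/def2-TZVP//B3LYP-D3(BJ)/def2-SVP in the gas phase for the fluoro member, -62.6 kcal/mol, and that for the acetoxymethyl member, -61.6 kcal/mol, are about the same.

One more view of the barrier remains. The barrier in electronic energy above the separated molecules at B3LYP-D3(BJ)/def2-SVP in the gas phase for the fluoro member, 4.7 kcal/mol, and that for the acetoxymethyl member, 5.3 kcal/mol, are about the same.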